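What has to be known first is what is attached to the reacting atoms. In `[CH2:7]=[CH:9][C:6](=[CH2:3])Cl` a chlorine stands on C6, which is bonded to the methylene end C3 and to C9, and C9 carries the second methylene end, C7. In `C/[N:2]=[CH:4]/C1CC1` a methyl group stands on N2 and a cyclopropyl group on C4. The step as drawn is `Cl[C:6]([CH:9]=[CH2:7])=[CH2:3].C/[N:2]=[CH:4]/C1CC1>>C[N:2]1[CH2:7][CH:9]=[C:6](Cl)[CH2:3][C@H:4]1C1CC1`. The step drawn here, read from left to right, is a hetero-Diels-Alder reaction of a diene with a heterodienophile.

Which bonds must change? C3-C4 and C7-N2 form. C4-N2 drops to a single bond, C3-C6 and C9-C7 drop to single bonds, and C6-C9 rises to a double bond. The product `CN1CC=C(Cl)C[C@H]1C1CC1` holds a six-membered ring.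

How high should the climb be? The forecaster reasoned that the imine was only weakly matched to the diene. It thought the methyl and cyclopropyl groups would do little to lower the imine's empty orbital. It judged that the chlorine would give the diene little help. The barrier should then stand above that of a diene with an activated alkene. The forecaster reasoned that trading pi bonds for sigma bonds and closing a new ring would make the step strongly downhill. It thought the carbon-nitrogen pi bond would make the step somewhat less exothermic than the all-carbon case.

What exactly is being counted? Unless the sentence names something else, read every energy as electronic energy at ωB97M-V/def2-TZVP on geometries from B3LYP-D3(BJ)/def2-SVP in the gas phase and every barrier as measured from the separated molecules. On that convention the calculation places the saddle point at a 25.6 kcal/mol barrier in electronic energy above the separated molecules at ωB97M-V/def2-TZVP//B3LYP-D3(BJ)/def2-SVP in the gas phase. The blind forecast of 28.0 kcal/mol for the barrier in electronic energy above the separated molecules at ωB97M-V/def2-TZVP//B3LYP-D3(BJ)/def2-SVP in the gas phase was 2.4 kcal/mol too high.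

Is this bare figure the only one that can be quoted? The kind of energy can be changed one term at a time. First comes a 27.3 kcal/mol barrier in electronic energy with zero-point energy above the separated molecules at ωB97M-V/def2-TZVP//B3LYP-D3(BJ)/def2-SVP in the gas phase. Next stands a 26.5 kcal/mol barrier in enthalpy above the separated molecules at ωB97M-V/def2-TZVP//B3LYP-D3(BJ)/def2-SVP in the gas phase. The free energy brings a 40.7 kcal/mol barrier in free energy (harmonic, 1 atm) above the separated molecules at ωB97M-V/def2-TZVP//B3LYP-D3(BJ)/def2-SVP in the gas phase. What of the low modes? The calculation holds a 41.1 kcal/mol barrier in free energy (low modes after Grimme, 1 atm) above the separated molecules at ωB97M-V/def2-TZVP//B3LYP-D3(BJ)/def2-SVP in the gas phase. The standard state of a free energy for dissolved species is the fixed concentration at which each species is taken to stand. With that change of state come a 38.8 kcal/mol barrier in free energy (harmonic, 1 M) above the separated molecules at ωB97M-V/def2-TZVP//B3LYP-D3(BJ)/def2-SVP in the gas phase and a 39.2 kcal/mol barrier in free energy (low modes after Grimme, 1 M) above the separated molecules at ωB97M-V/def2-TZVP//B3LYP-D3(BJ)/def2-SVP in the gas phase.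

A further question is what the same geometries give at other levels. On the geometries optimised at B3LYP-D3(BJ)/def2-SVP, the saddle point's and those of the minima on both sides, the barrier in electronic energy above the separated molecules in the gas phase comes to 19.5 kcal/mol at B3LYP-D3(BJ)/def2-SVP, 31.2 kcal/mol at B3LYP/6-31G(d), 24.1 kcal/mol at B3LYP-D3(BJ)/def2-TZVP, 24.8 kcal/mol at M06-2X/def2-TZVP and 25.6 kcal/mol at ωB97M-V/def2-TZVP. How far does each stand from the geometry's own level? Set against B3LYP-D3(BJ)/def2-SVP, B3LYP/6-31G(d)//B3LYP-D3(BJ)/def2-SVP raises the barrier, counted from the separated molecules, by 11.7 kcal/mol; both barriers are in electronic energy in the gas phase. Likewise, set against B3LYP-D3(BJ)/def2-SVP, B3LYP-D3(BJ)/def2-TZVP//B3LYP-D3(BJ)/def2-SVP raises the barrier, counted from the separated molecules, by 4.6 kcal/mol; both barriers are in electronic energy in the gas phase. In the same way, set against B3LYP-D3(BJ)/def2-SVP, M06-2X/def2-TZVP//B3LYP-D3(BJ)/def2-SVP raises the barrier, counted from the separated molecules, by 5.3 kcal/mol; both barriers are in electronic energy in the gas phase.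

And the medium? Going from the gas phase to a conductor-like polarizable continuum model of acetonitrile at B3LYP-D3(BJ)/def2-SVP, in electronic energy, raises the barrier, counted from the separated molecules, by 1.2 kcal/mol, and going from the gas phase to the SMD (solvation model based on density) continuum model of acetonitrile at B3LYP-D3(BJ)/def2-SVP, in electronic energy, moves the barrier, counted from the separated molecules, by 0.4 kcal/mol: the two values count as about the same. For the second solvent, going from the gas phase to a conductor-like polarizable continuum model of toluene at B3LYP-D3(BJ)/def2-SVP, in electronic energy, moves the barrier, counted from the separated molecules, by 0.7 kcal/mol: the two values count as about the same, and going from the gas phase to the SMD (solvation model based on density) continuum model of toluene at B3LYP-D3(BJ)/def2-SVP, in electronic energy, moves the barrier, counted from the separated molecules, by 0.4 kcal/mol: the two values count as about the same.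

Where does the step lead? The calculation reports a reaction energy that comes to -29.0 kcal/mol in electronic energy between the minima at the two ends of the path at B3LYP-D3(BJ)/def2-SVP in the gas phase. The path ends with a reaction energy that comes to -30.8 kcal/mol in electronic energy between the minima at the two ends of the path at ωB97M-V/def2-TZVP//B3LYP-D3(BJ)/def2-SVP in the gas phase. The two sides show a reaction energy that comes to -34.3 kcal/mol in electronic energy between the separate, relaxed molecules of the two sides at ωB97M-V/def2-TZVP//B3LYP-D3(BJ)/def2-SVP in the gas phase. The blind forecast of -33.0 kcal/mol for the reaction energy in electronic energy between the separate, relaxed molecules of the two sides at ωB97M-V/def2-TZVP//B3LYP-D3(BJ)/def2-SVP in the gas phase was 1.3 kcal/mol too high, which counts as a hit. The path computed for this step runs through the endo saddle point.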